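`C=[C:5]([O:9]O)/[CH:4]=[CH:3]\N`

C3-O9 to make, C5-O9 to break, in this reaction: `C=[C:5]([O:9]O)/[CH:4]=[CH:3]\N>>C=[C:5]=[CH:4][CH:3](N)[O:9]O`. The bonds that change in this step: a carbon-oxygen bond forms, a carbon-oxygen bond breaks, a carbon-carbon single bond becomes a double bond and a carbon-carbon double bond becomes a single bond; the members of its class, steps that start from one molecule, drawn from two public data sets and recomputed here, share this pattern. For the class it counts which bonds change and which of them share an atom, nothing else in the molecule; no member has more than 10 non-hydrogen atoms.

Notes to self on the drawing. The reactant is an open-chain diene with four carbons in its backbone and two substituents on it. C5 is the inner carbon of a terminal methylene double bond; it holds the hydroperoxy group through O9 and is joined by a single bond to C4. C4 bears one hydrogen and is double-bonded to C3. C3, the far end of the chain, bears one hydrogen and the amino group. O9 is the inner oxygen of the hydroperoxy group, and the outer oxygen bears the hydrogen. The group changes carbon: O9 leaves C5 and binds C3, with C4 lying between those two carbons. At the saddle point the reacting atoms C3, C4, C5 and O9 form a ring of four atoms. C4-C3 drops to a single bond and C5-C4 rises to a double bond. The product is an allene: C5 now stands between two double bonds, and C3 is a saturated carbon bearing the amino group, the hydroperoxy group and one hydrogen.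

On geometries from B3LYP-D3(BJ)/def2-SVP throughout: electronic energies in the gas phase, with barriers from the minimum at the reactant end of the path. From M06-2X/def2-TZVP to ωB97M-V/def2-TZVP this step's barrier goes from 68.2 kcal/mol to 63.1 kcal/mol: by -5.1 kcal/mol. The class's own record, 302 steps computed alike: a median move of -3.6 kcal/mol, eight of ten from -4.7 kcal/mol to -2.9 kcal/mol: this step lies under the lower end of that span. What carries over to a next step computed alike is the barrier at M06-2X/def2-TZVP plus the class's median, with an allowance of 1.1 kcal/mol, as an estimate of the barrier at ωB97M-V/def2-TZVP: it held in eight of ten or more of these steps. This step's own two misses: 5.1 kcal/mol with nothing added, 1.5 kcal/mol with the median added (64.6 kcal/mol against 63.1 kcal/mol); the second is outside the allowance. This step is itself among the 302 steps counted.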